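Reading the groups off the drawing: in chloroketene, `O=[C:3]=[CH:1]Cl`, C1 carries a chlorine and one hydrogen and is doubly bonded to C3. C3 has only two partners, C1 and an oxygen outside the reacting set, and it is doubly bonded to both. The chlorine therefore sits directly on one reacting carbon and next to the other. In acetaldehyde, `C[CH:9]=[O:5]`, C9 carries a methyl group and one hydrogen and is doubly bonded to O5. The methyl group sits directly on that reacting carbon and next to the reacting oxygen, and O5 has no partner besides C9.

The whole change, with labels, is `O=[C:3]=[CH:1]Cl.C[CH:9]=[O:5]>>C[C@@H:9]1[C@H:1](Cl)[C:3](=O)[O:5]1`. The two molecules join at their double bonds. C1-C9 forms, linking the chlorine-bearing carbon to the methyl-bearing carbon, and C3-O5 forms, linking the central carbon of chloroketene to the aldehyde oxygen. In the same step, C1-C3 drops to a single bond and C9-O5 drops to a single bond. Two bonds form and none breaks, as drawn, and no atom is lost.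

The product, `C[C@H:9]1[O:5][C:3](=O)[C@H:1]1Cl`, is a cyclic ester built on a four-membered ring with one oxygen in it. Going round the ring, the atoms run C1, C3, O5, C9 and back to C1. The chlorine stays on C1, which also keeps its hydrogen. The methyl group stays on C9, which also keeps its hydrogen, so chlorine and methyl end up on neighbouring ring carbons. C3 is now the ester carbon, with its doubly bonded oxygen outside the ring, and O5 is the ring oxygen. C1 and C9 each bear four different groups, and the product is drawn with a definite configuration at both.

A card of this reaction's class is counted over 30 reactions that we have computed ourselves, each with a path that joins its two ends; each is, as drawn, a [2+2] cycloaddition of a ketene with a carbonyl compound to a beta-lactone; all of them pair a monosubstituted ketene with an aliphatic aldehyde, and have 7 to 9 non-hydrogen atoms in all. At ωB97M-V/def2-TZVP//B3LYP-D3(BJ)/def2-SVP in the gas phase, all energies are electronic; a barrier counts from the separated molecules. The card's median barrier is 18.2 kcal/mol, and eight of ten of its barriers lie between 11.7 kcal/mol and 23.1 kcal/mol. The card's test on itself: each member is left out in turn and given the median of the others; the mean absolute error is 3.0 kcal/mol, and 50% of the estimates lie within two kcal/mol. Left out in its turn, this reaction is given 18.2 kcal/mol. Its calculated barrier is 18.3 kcal/mol. Against the card's middle eight tenths this barrier lies inside the span. The estimate missed by 0.1 kcal/mol, too low; that is smaller than the card's mean error of 3.0 kcal/mol. At the saddle point, for C1-C9 the card's middle eight tenths run from 2.32 Å to 2.46 Å, the card's estimate is 2.40 Å, the calculated length 2.35 Å; for C3-O5 the card's middle eight tenths run from 1.59 Å to 1.80 Å, the card's estimate is 1.73 Å, the calculated length 1.78 Å. The saddle point is early, judged by how far the bond changes have come.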